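What does this step cost, and how far along are its moving hydrogens at the saddle point?

I start from the drawing: `F[C:12]1=[CH:1][CH2:9][CH2:6][CH:3]=[CH:4]1.CN1C(=O)[CH:10]=[CH:7]C1=O>>F[c:12]1[cH:1][cH:9][cH:6][cH:3][cH:4]1.CN1C(=O)[CH2:10][CH2:7]C1=O`. As drawn, from left to right, this step is a transfer of two hydrogens from a dihydroarene to an alkene, drawn as one step. Partner A is `F[C:12]1=[CH:1][CH2:9][CH2:6][CH:3]=[CH:4]1`, which bears C1, C3, C4, H9, C6, C9, H6 and C12, and partner B is `CN1C(=O)[CH:10]=[CH:7]C1=O`, which bears C7 and C10.

I read off the changes. H9 leaves C9 and lands on C10. H6 leaves C6 and lands on C7. So two bonds form, H9-C10 and H6-C7, and two break, H9-C9 and C6-H6. C9 and C6 are neighbours in the six-membered ring of partner A. C10 and C7 are the doubly bonded ring carbons of partner B, and each has a carbonyl carbon beside it. C10-C7 drops to a single bond. The fluorine sits on C12, which holds no moving hydrogen.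

Do the two hydrogens move at once, or does one run ahead? Which partner gives up electrons? I take these in turn.

I go to the saddle point. It shows H9-C10 at 1.48 Å and H6-C7 at 1.49 Å and H9-C9 at 1.30 Å and C6-H6 at 1.29 Å at the transition state. The starting structure has H9-C9 at 1.10 Å at the reactant end of the path.

Next I need a measure of progress. Bond orders are Wiberg bond orders in the IAO basis and charges are IAO charges, at B3LYP-D3(BJ)/def2-SVP. The four forming and breaking bonds have made 40% of their change in bond order on average at the transition state. The transition state is early.

Now the timing. Along the path the bonds change in one stage. Along the path H9-C10 and H6-C7 change together, and along the path H9-C9 and C6-H6 change together. H9-C9 and H9-C10 are about equally far along at the transition state. I also note a synchronicity of 0.97 at the transition state.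

On to the electrons. I compare the frontier orbitals of the two partners. The gap from the HOMO of partner B to the LUMO of partner A at B3LYP-D3(BJ)/def2-SVP, 6.6 eV, is larger than the gap from the HOMO of partner A to the LUMO of partner B at B3LYP-D3(BJ)/def2-SVP, 3.2 eV. Charge moves one way: partner A has given up 0.22 e of charge at the transition state.

That leaves the price. Barriers are counted from the separated molecules; unless something else is named they are given in free energy (low modes after Grimme, 1 atm), in the gas phase, at ωB97M-V/def2-TZVP//B3LYP-D3(BJ)/def2-SVP. The calculation gives a barrier of 37.3 kcal/mol in free energy (low modes after Grimme, 1 atm) above the separated molecules at ωB97M-V/def2-TZVP//B3LYP-D3(BJ)/def2-SVP in the gas phase. Where does the step end? Its end point carries a reaction energy of -40.1 kcal/mol in free energy (low modes after Grimme, 1 atm) between the separate, relaxed molecules of the two sides at ωB97M-V/def2-TZVP//B3LYP-D3(BJ)/def2-SVP in the gas phase.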